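Let us put the reactant on the board, `C[C-:9]=[N+:3]=[C:4](O)[CH2:7][CH3:6]`, and read it as drawn. C9 carries the formal negative charge and a methyl group, and it is double-bonded to N3, which carries the formal positive charge. N3 is in turn double-bonded to C4. On C4 sit a hydroxyl group and an ethyl group, and that ethyl group is C7 with the terminal methyl C6 on it. So the chain we care about runs C9, N3, C4, C7, C6.

Now the product, `C[C:9](=[N:3][C:4](O)=[CH2:7])[CH3:6]`. The methyl carbon C6 has left C7 and sits on C9. We read two events off the drawing: C6-C7 breaks, and C6-C9 forms. C9 ends up with two methyl groups and keeps its double bond to N3, and both formal charges are gone. C4-N3 drops to a single bond, while C4-C7 rises to a double bond, leaving C7 as a terminal methylene end next to the hydroxyl-bearing carbon. A whole methyl group travels from one end of the chain to the other in the same step.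

The saddle point and the minima on both sides were optimised at B3LYP-D3(BJ)/def2-SVP; every other level we discuss is a single point on those structures. What do we want to know? How high is the barrier for moving a methyl group this way? And what does each level say for this one saddle point?

We need a convention before any energy goes on the board: unless something else is named, an energy here is an electronic energy at B3LYP-D3(BJ)/def2-SVP in the gas phase, and a barrier is counted from the minimum at the reactant end of the path.

For the climb, taking the levels one after another, the barrier in electronic energy above the minimum at the reactant end of the path in the gas phase, always with the saddle point and the minima on both sides as optimised at B3LYP-D3(BJ)/def2-SVP, comes to 58.7 kcal/mol at B3LYP-D3(BJ)/def2-SVP, 61.5 kcal/mol at M06-2X/def2-TZVP and 60.4 kcal/mol at ωB97M-V/def2-TZVP.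

The reaction energies get their own corner of the board. The geometry's own level yields a reaction energy in electronic energy between the minima at the two ends of the path at B3LYP-D3(BJ)/def2-SVP in the gas phase that comes to -30.0 kcal/mol. Next we write a reaction energy in electronic energy between the minima at the two ends of the path at M06-2X/def2-TZVP//B3LYP-D3(BJ)/def2-SVP in the gas phase that comes to -32.6 kcal/mol. Beside it stands a reaction energy in electronic energy between the minima at the two ends of the path at ωB97M-V/def2-TZVP//B3LYP-D3(BJ)/def2-SVP in the gas phase that comes to -33.1 kcal/mol.

Now the shifts in the barrier, in the same order of levels. Set against B3LYP-D3(BJ)/def2-SVP, M06-2X/def2-TZVP//B3LYP-D3(BJ)/def2-SVP raises the barrier, counted from the minimum at the reactant end of the path, by 2.8 kcal/mol, both in electronic energy in the gas phase. Set against B3LYP-D3(BJ)/def2-SVP, ωB97M-V/def2-TZVP//B3LYP-D3(BJ)/def2-SVP raises the barrier, counted from the minimum at the reactant end of the path, by 1.7 kcal/mol, both in electronic energy in the gas phase.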